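Methoxy member: `CO[C:5]1=[CH:8][O:7][C:1]1(C)C>>CO[C:5]([CH:8]=[O:7])=[C:1](C)C`. Fluoro member: `C[C:1]1(C)[O:7][CH:8]=[C:5]1F>>C[C:1](C)=[C:5](F)[CH:8]=[O:7]`. One class holds both reactions shown: taken from left to right as drawn, either one is a four-electron ring opening of a 2H-oxete.

The single change between the two is the group on C5: a methoxy group in the methoxy member, a fluorine atom in the fluoro member. Everything else in the drawing is shared, so one account covers both. Left-hand side, for each member: a four-membered ring with one oxygen in it. The ring runs C1, C5, C8, O7, and its double bond is C5-C8. Right-hand side, for each member: an open chain, `CO[C:5]([CH:8]=[O:7])=[C:1](C)C` for the methoxy member and `C[C:1](C)=[C:5](F)[CH:8]=[O:7]` for the fluoro member. O7-C1 breaks, and the ring is gone. C5-C1 rises to a double bond, O7-C8 rises to a double bond, and C8-C5 drops to a single bond. Note for later: the changed group stands directly on a reacting atom on both sides, a ring carbon on the left and a chain carbon between C1 and C8 on the right.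

Reactants and products keep their gas-phase structures, and the solvent model is applied to these in a single-point calculation; both reaction energies are defined alike: the difference between the reactant and the product, each at its lowest located minimum, with the left-hand side subtracted; the four reaction energies are electronic energies, computed at B3LYP-D3(BJ)/def2-SVP; two reaction energies within 1.0 kcal/mol of each other are too close to call; otherwise the more negative one is named as the lower. The reaction energies in the gas phase are -26.2 kcal/mol (the methoxy member) and -32.5 kcal/mol (the fluoro member), so that the fluoro member lies 6.3 kcal/mol lower. In a conductor-like polarizable continuum model of acetonitrile the reaction energy of the methoxy member is -26.4 kcal/mol and that of the fluoro member -33.0 kcal/mol; the fluoro member's reaction energy is the lower of the two, by 6.6 kcal/mol. Run the fluoro member's reaction forwards and the methoxy member's backwards, on paper: the energy of that exchange is the fluoro member's reaction energy less the methoxy member's. Between the gas phase and the conductor-like model of acetonitrile the shifts in reaction energy are -0.2 kcal/mol for the methoxy member, -0.5 kcal/mol for the fluoro member; the difference was -6.3 kcal/mol and becomes -6.6 kcal/mol: a change of 0.3 kcal/mol. For this class the count runs over 368 pairs, which draw on 264 reactions: the median sizes are 1.0 kcal/mol for the shift of a reaction energy and 0.6 kcal/mol for the change of a difference; in eight pairs out of ten the change stays at 1.1 kcal/mol or less; 303 pairs can be ranked in the gas phase, and in the conductor-like model of acetonitrile the ranking is unchanged in 289, reversed in none and lost, as too close, in 14; that count includes this pair. If the pair is a new one of this class, take the difference as it stands in the gas phase and use that value in the conductor-like model of acetonitrile: eight pairs out of ten stay within 1.1 kcal/mol; the ranking is kept in 289 of 303 ranked pairs; single reaction energies are shifted more, but less than twice as much: 1.0 kcal/mol against 0.6 kcal/mol in the median; the accuracy of the continuum model is not what these counts test. This pair: a change of 0.3 kcal/mol in the difference, within the 1.1 kcal/mol that covers eight pairs in ten; in the gas phase as in the conductor-like model of acetonitrile, the lower reaction energy belongs to the fluoro member.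

How often such an estimate holds was counted on some computed cases of the class; for further cases it may hold less often.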